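`CO/[CH:1]=[CH:3]/[CH:5]=[CH:4]/C.FC(F)(F)[CH:8]=[O:6]>>CO[C@H:1]1[CH:3]=[CH:5][C@@H:4](C)[C@@H:8](C(F)(F)F)[O:6]1`

`C/[CH:4]=[CH:5]/[CH:3]=[CH:1]/C#N.FC(F)(F)[CH:8]=[O:6]>>C[C@H:4]1[CH:5]=[CH:3][C@@H:1](C#N)[O:6][C@H:8]1C(F)(F)F`

Each of the two reactions drawn here, read from left to right, is a hetero-Diels-Alder reaction of a diene with a heterodienophile.

The one change between the two structures is the group on C1: the methoxy member carries a methoxy group there, and the cyano member carries a cyano group. The rest of the drawing is common to both. C1 is one end of a diene whose double bonds, C3-C1 and C4-C5, are joined through the single bond C5-C3; the other end, C4, bears a methyl group. The partner is trifluoroacetaldehyde, with a C8-O6 double bond and a trifluoromethyl group on C8. Two bonds form: C4-C8 joins the methyl-bearing end of the diene to the aldehyde carbon, and C1-O6 joins the other end to the aldehyde oxygen. No bond is lost outright: C3-C1, C4-C5 and C8-O6 each drop to a single bond, and C5-C3 rises to a double bond. The changed group thus sits directly on an atom that gains a bond. Each product is a six-membered ring of C1, C3, C5, C4, C8 and O6, with its double bond at C5-C3, the methyl group on C4 and the trifluoromethyl group on C8. C1 keeps the methoxy group in the product of the methoxy member and the cyano group in the product of the cyano member.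

The two barriers have the same kind of zero: the separated molecules; two barriers that lie 1.0 kcal/mol or less apart count as too close to call; the geometries come from B3LYP-D3(BJ)/def2-SVP for both levels; electronic energy and the gas phase apply to every barrier here.

At B3LYP/def2-SVP the calculation gives 13.3 kcal/mol for the methoxy member and 25.0 kcal/mol for the cyano member; the gap is 11.7 kcal/mol, and the lower barrier is the methoxy member's.

The methoxy member comes to a barrier of 4.5 kcal/mol at B3LYP-D3(BJ)/def2-SVP, the cyano member to one of 16.5 kcal/mol; between the two lies a gap of 12.0 kcal/mol, the methoxy member being the lower.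

Set against B3LYP/def2-SVP, B3LYP-D3(BJ)/def2-SVP moves the methoxy member's barrier by -8.8 kcal/mol and the cyano member's by -8.5 kcal/mol; the gap, the cyano member's barrier less the methoxy member's, goes from +11.7 kcal/mol to +12.0 kcal/mol: a move of 0.3 kcal/mol.

Across 509 counted pairs of 516 reactions in this class, the same change of level moves a barrier by 7.2 kcal/mol in the median and a pair's gap by 0.3 kcal/mol, sizes without sign; eight of ten gaps move by 0.8 kcal/mol or less; counted over the 349 pairs whose gap is called at B3LYP/def2-SVP: the same order at B3LYP-D3(BJ)/def2-SVP in 322, the other order in 2, too close to call in 25; this pair is one of those counted.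

When a further pair of the class is taken up, the gap at B3LYP-D3(BJ)/def2-SVP is usually found within 0.8 kcal/mol of the gap at B3LYP/def2-SVP; a single barrier is another matter: its median move, 7.2 kcal/mol, is at least twice the gap's, 0.3 kcal/mol; none of these numbers says how accurate either level is.

The gap of this pair moves by 0.3 kcal/mol, which lies within the 0.8 kcal/mol that covers eight cases of ten; the order of the two holds, with the methoxy member the lower at B3LYP/def2-SVP as at B3LYP-D3(BJ)/def2-SVP.

How often such an estimate holds was counted on some computed cases of the class; for further cases it may hold less often.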